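Exam question: how high is the barrier of the step `CC(C)[C:7](C)=[C:8]=O.COC(=O)[CH:3]=[O:2]>>COC(=O)[C@H:3]1[C@:7](C)(C(C)C)[C:8](=O)[O:2]1`, and on what does that number depend?

C7 carries a methyl and an isopropyl group and is doubly bonded to C8, which bears the ketene oxygen. C3 carries a hydrogen and the ester group and is doubly bonded to O2. Two bonds form, C7-C3 and C8-O2, while C7-C8 and C3-O2 each drop to a single bond. The product holds a four-membered ring. The step drawn here, read from left to right, is a [2+2] cycloaddition of a ketene with a carbonyl compound to a beta-lactone.

From the structures the forecaster expected the ester group to make C3 a better electrophile than an ordinary aldehyde carbon, which would lower the barrier. It thought the isopropyl group on C7 would hinder the approach, and it expected a cost for the new quaternary centre. The forecaster judged that these two effects would fix the barrier between them. The forecaster reasoned that trading two pi bonds for two sigma bonds should release much energy, and it expected the four-membered lactone and the quaternary carbon to take back a part of that.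

The level is ωB97M-V/def2-TZVP//B3LYP-D3(BJ)/def2-SVP in the gas phase and the energies are given in electronic energy, unless something else is named; a barrier is counted from the separated molecules. The climb comes out as a barrier of 21.2 kcal/mol in electronic energy above the separated molecules at ωB97M-V/def2-TZVP//B3LYP-D3(BJ)/def2-SVP in the gas phase. As to the height of the saddle point, the blind forecast of 27.0 kcal/mol for the barrier in electronic energy above the separated molecules at ωB97M-V/def2-TZVP//B3LYP-D3(BJ)/def2-SVP in the gas phase lies 5.8 kcal/mol over the calculated value.

There is a second starting point for the count. That count yields a barrier of 27.9 kcal/mol in electronic energy above the complex of the two partners at ωB97M-V/def2-TZVP//B3LYP-D3(BJ)/def2-SVP in the gas phase. The gap between the two starting points comes next. Counted from the complex of the two partners the barrier in electronic energy at B3LYP-D3(BJ)/def2-SVP in the gas phase is 9.7 kcal/mol higher than counted from the separated molecules. Keep basis-set superposition in mind: with a double-zeta basis, partners that sit close use each other's basis functions, so the complex and the saddle point both come out a few kcal/mol too low relative to the separated molecules.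

Now the same geometries at other levels. On the geometries optimised at B3LYP-D3(BJ)/def2-SVP, the saddle point's and those of the minima on both sides, the barrier in electronic energy above the separated molecules in the gas phase comes to 17.2 kcal/mol at B3LYP-D3(BJ)/def2-SVP, 22.1 kcal/mol at M06-2X/6-311+G(d,p), 17.9 kcal/mol at PBE0-D3(BJ)/def2-TZVP and 21.2 kcal/mol at ωB97M-V/def2-TZVP. Two comparisons belong here. In electronic energy in the gas phase, the change from B3LYP-D3(BJ)/def2-SVP to M06-2X/6-311+G(d,p)//B3LYP-D3(BJ)/def2-SVP raises the barrier, counted from the separated molecules, by 4.9 kcal/mol. In the second comparison, in electronic energy in the gas phase, the change from B3LYP-D3(BJ)/def2-SVP to PBE0-D3(BJ)/def2-TZVP//B3LYP-D3(BJ)/def2-SVP moves the barrier, counted from the separated molecules, by 0.7 kcal/mol, which counts as about the same.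

Four continuum media come last. Going from the gas phase to a conductor-like polarizable continuum model of acetonitrile at B3LYP-D3(BJ)/def2-SVP, in electronic energy, moves the barrier, counted from the separated molecules, by 0.3 kcal/mol, which counts as about the same, and going from the gas phase to the SMD (solvation model based on density) continuum model of acetonitrile at B3LYP-D3(BJ)/def2-SVP, in electronic energy, moves the barrier, counted from the separated molecules, by 0.1 kcal/mol, which counts as about the same. Going from the gas phase to a conductor-like polarizable continuum model of toluene at B3LYP-D3(BJ)/def2-SVP, in electronic energy, moves the barrier, counted from the separated molecules, by 0.1 kcal/mol, which counts as about the same, and going from the gas phase to the SMD (solvation model based on density) continuum model of toluene at B3LYP-D3(BJ)/def2-SVP, in electronic energy, moves the barrier, counted from the separated molecules, by 0.8 kcal/mol, which counts as about the same.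

There remains the place where the step leads. The step closes with a reaction energy in electronic energy between the minima at the two ends of the path at ωB97M-V/def2-TZVP//B3LYP-D3(BJ)/def2-SVP in the gas phase that comes to -33.6 kcal/mol. Beside it stands a reaction energy in electronic energy between the separate, relaxed molecules of the two sides at ωB97M-V/def2-TZVP//B3LYP-D3(BJ)/def2-SVP in the gas phase that comes to -41.4 kcal/mol. The blind forecast of -24.0 kcal/mol for the reaction energy in electronic energy between the separate, relaxed molecules of the two sides at ωB97M-V/def2-TZVP//B3LYP-D3(BJ)/def2-SVP in the gas phase lies 17.4 kcal/mol over the calculated value.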